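`Clc1ccccc1C[C:7]#[CH:1].C[B:6](Cl)[Cl:8]`

Notes to self, start from the drawing. The terminal alkyne carbon C1 carries one hydrogen, and its neighbour C7 carries a methylene group that leads to a benzene ring with a chlorine on the adjacent ring carbon. On the other molecule, B6 carries a methyl group and two chlorines, and Cl8 is the one to watch.

The whole step as drawn: `Clc1ccccc1C[C:7]#[CH:1].C[B:6](Cl)[Cl:8]>>C[B:6](Cl)/[CH:1]=[C:7](/Cc1ccccc1Cl)[Cl:8]`.

The step drawn here, read from left to right, is a haloboration of an alkyne, boron and the halogen adding to one side over four centres.

Reading the two sides against each other: C1-B6 and C7-Cl8 form, and B6-Cl8 breaks. C1-C7 stands as a triple bond on the left and a double bond on the right. On the right, boron keeps its methyl group and one chlorine, C1 keeps its hydrogen, and C7 holds Cl8 and the methylene group.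

Open questions for later me: how high is this saddle point, how far does that number differ from one level to another, and what does the reaction energy come to across the same levels? The saddle point and the minima on both sides were optimised at B3LYP-D3(BJ)/def2-SVP, and every other level here is a single point on those geometries. Here the level is B3LYP-D3(BJ)/def2-SVP in the gas phase, energies are told in electronic energy and a barrier is measured from the separated molecules, save where something else is named.

Start with the geometry's own level: the step has a barrier that comes to 9.6 kcal/mol above the separated molecules, in electronic energy at B3LYP-D3(BJ)/def2-SVP in the gas phase. On the next basis set, the step shows a barrier that comes to 13.0 kcal/mol above the separated molecules, in electronic energy at B3LYP-D3(BJ)/def2-TZVP//B3LYP-D3(BJ)/def2-SVP in the gas phase. Staying on that basis set and turning to a second functional, the calculation arrives at a barrier that comes to 10.1 kcal/mol above the separated molecules, in electronic energy at PBE0-D3(BJ)/def2-TZVP//B3LYP-D3(BJ)/def2-SVP in the gas phase. A third functional on that basis set brings a barrier that comes to 13.7 kcal/mol above the separated molecules, in electronic energy at ωB97M-V/def2-TZVP//B3LYP-D3(BJ)/def2-SVP in the gas phase.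

Now the energy between the two sides, in the same order of levels. The geometry's own level has a reaction energy of -21.9 kcal/mol between the separate, relaxed molecules of the two sides, in electronic energy at B3LYP-D3(BJ)/def2-SVP in the gas phase. On the next basis set comes a reaction energy of -18.5 kcal/mol between the separate, relaxed molecules of the two sides, in electronic energy at B3LYP-D3(BJ)/def2-TZVP//B3LYP-D3(BJ)/def2-SVP in the gas phase. The second functional brings a reaction energy of -22.1 kcal/mol between the separate, relaxed molecules of the two sides, in electronic energy at PBE0-D3(BJ)/def2-TZVP//B3LYP-D3(BJ)/def2-SVP in the gas phase. The third has a reaction energy of -17.6 kcal/mol between the separate, relaxed molecules of the two sides, in electronic energy at ωB97M-V/def2-TZVP//B3LYP-D3(BJ)/def2-SVP in the gas phase.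

Finally, each barrier set against the geometry's own level, in that order. For the next basis set, in electronic energy in the gas phase, the change from B3LYP-D3(BJ)/def2-SVP to B3LYP-D3(BJ)/def2-TZVP//B3LYP-D3(BJ)/def2-SVP raises the barrier, counted from the separated molecules, by 3.4 kcal/mol. For the second functional, in electronic energy in the gas phase, the change from B3LYP-D3(BJ)/def2-SVP to PBE0-D3(BJ)/def2-TZVP//B3LYP-D3(BJ)/def2-SVP moves the barrier, counted from the separated molecules, by 0.5 kcal/mol: the two values count as about the same. And for the third, in electronic energy in the gas phase, the change from B3LYP-D3(BJ)/def2-SVP to ωB97M-V/def2-TZVP//B3LYP-D3(BJ)/def2-SVP raises the barrier, counted from the separated molecules, by 4.1 kcal/mol.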